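`COC/[CH:1]=[CH:2]/[CH2:8][S:9][C:7]#[N:3]`

Notes to self on this one. Groups as drawn: C1 carries the methoxymethyl group and is double-bonded to C2, and C2 is joined to C8, a methylene end. C8 sits on S9, and S9 carries the cyano group, with C7 triple-bonded to N3. The step as drawn: `COC/[CH:1]=[CH:2]/[CH2:8][S:9][C:7]#[N:3]>>COC[C@H:1]([CH:2]=[CH2:8])[N:3]=[C:7]=[S:9]`. On the right, C1 carries N3, the methoxymethyl group and C2, while C2 is double-bonded to C8, N3 to C7 and C7 to S9.

So N3-C1 forms and S9-C8 breaks. C2-C8 rises to a double bond, C2-C1 drops to a single bond, and C7-S9 rises to a double bond. The reacting atoms form a ring of six atoms at the transition state. As drawn, from left to right, this step is a [3,3]-sigmatropic rearrangement of an allylic cyanate or thiocyanate to an isocyanate or isothiocyanate.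

From these structures the forecaster expected a single transition state, with S9-C8 and N3-C1 changing in one concerted event and the path running in one stage. The forecaster judged that the bond reorganisation would be extensive enough to make the transition state roughly central. The forecaster argued that a long, weak S9-C8 on a large, polarizable sulfur should loosen ahead of N3-C1 forming. It reasoned that the methoxymethyl group on C1 would delay bond formation there, and that the transition state should have S9-C8 further along than N3-C1. For the barrier the forecaster thought that sulfur would give up its bond easily and that the nitrogen lone pair would be well placed. The forecaster concluded that this shift should be comparatively facile, with the substitution at C1 adding slightly to the cost.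

Now the calculation, with N3-C1 and S9-C8 as the two bonds to watch. Here the level is B3LYP-D3(BJ)/def2-SVP in the gas phase, energies are told in electronic energy and a barrier is measured from the minimum at the reactant end of the path, save where something else is named. By bond order is meant the Wiberg bond order in the IAO basis, by charge the IAO charge. Look at N3-C1 and S9-C8: 1% into the stretch of the path in which the bonds change, the electronic energy at B3LYP-D3(BJ)/def2-SVP in the gas phase stands at 7.5 kcal/mol above the minimum at the reactant end of the path; N3-C1 is 2.81 Å long (bond order 0.02), S9-C8 is 1.97 Å long (0.84).

Where does the transition state lie? The transition state is reached at 49% of the stretch of the path in which the bonds change. As for the position of that point, the blind forecast that the transition state would be central holds: the two forming and breaking bonds have made 48% of their change in bond order at the transition state, on average: by that measure (under 40% early, over 60% late) it is central; where it lies on the way, in per cent of the stretch, is another measure.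

How high is the climb? The calculation gives a 27.2 kcal/mol barrier at ωB97M-V/def2-TZVP//B3LYP-D3(BJ)/def2-SVP in the gas phase, in electronic energy, above the minimum at the reactant end of the path. Beside it stands an 18.8 kcal/mol barrier at B3LYP-D3(BJ)/def2-SVP in the gas phase, in electronic energy, above the minimum at the reactant end of the path. The blind forecast of 26.0 kcal/mol for the barrier in electronic energy above the minimum at the reactant end of the path at B3LYP-D3(BJ)/def2-SVP in the gas phase came out 7.2 kcal/mol too high.

Do S9-C8 and N3-C1 change together or one after the other? The blind forecast that S9-C8 would change before N3-C1 along the path holds: along the path N3-C1 lags behind S9-C8. In numbers, S9-C8 has made half of its change by 35% of the stretch of the path in which the bonds change, and N3-C1 has made half of its change by 61% of that stretch. One more note on the course of the bonds: the blind forecast that the path would run in one stage holds: along the path the bonds change in one stage.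

Back to N3-C1 and S9-C8 once more: 97% into the stretch of the path in which the bonds change, the electronic energy at B3LYP-D3(BJ)/def2-SVP in the gas phase stands at 0.7 kcal/mol above the minimum at the reactant end of the path; N3-C1 is 1.51 Å long (bond order 0.89), S9-C8 is 3.21 Å long (0.02). At 97% of that stretch the path is not yet at its end: the energy there lies 9.5 kcal/mol above the minimum at the product end of the path. The step comes out with a -8.8 kcal/mol reaction energy at B3LYP-D3(BJ)/def2-SVP in the gas phase, in electronic energy, between the minima at the two ends of the path. For steps of this kind the more reliable ωB97M-V/def2-TZVP puts the reaction energy about 6 kcal/mol higher than B3LYP-D3(BJ)/def2-SVP does, which would make it about -3 kcal/mol for this step.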